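`c1ccc(-[c:6]2o[cH:3][cH:2][cH:9]2)cc1.FC[CH:5]=[O:1]`

We have two bonds to make on this board, C6-C5 and C3-O1, and the step we are looking at reads `c1ccc(-[c:6]2o[cH:3][cH:2][cH:9]2)cc1.FC[CH:5]=[O:1]>>FC[C@H:5]1[C@:6]2(c3ccccc3)O[C@@H:3]([CH:2]=[CH:9]2)[O:1]1`. The step drawn here, read from left to right, is a hetero-Diels-Alder reaction of a diene with a heterodienophile. Let us place the atoms. In `c1ccc(-[c:6]2[cH:9][cH:2][cH:3]o2)cc1` the five-membered ring holds one oxygen, and the four ring carbons run C6, C9, C2, C3, with both ends of that stretch bonded to the ring oxygen. C6 carries the phenyl ring, and C3 carries a hydrogen. In `[O:1]=[CH:5]CF` the carbonyl group is C5 and O1, and C5 carries the fluoromethyl group.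

Now for what gets undone. C5-O1 drops to a single bond. Around the ring, C6-C9 drops to a single bond, C2-C3 drops to a single bond, and C9-C2 rises to a double bond. In `FC[C@@H:5]1[O:1][C@@H:3]2[CH:2]=[CH:9][C@@:6]1(c1ccccc1)O2` we can trace three bridges between C6 and C3: the ring oxygen, the pair C9 and C2, and the pair C5 and O1.

At the saddle point the reacting atoms form a ring of six atoms, and the shape is endo. That saddle point and the minima on both sides are optimised at B3LYP-D3(BJ)/def2-SVP, and every other level on our board is a single-point energy on those structures.

We have two questions to write down. How high does the saddle point stand above the separated molecules? And how far does that number differ from level to level, with the reaction energy beside it?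

We need an energy now. What follows is electronic energy at B3LYP-D3(BJ)/def2-SVP in the gas phase, with each barrier counted from the separated molecules, wherever nothing else is named. The calculation gives a barrier of 21.3 kcal/mol in electronic energy above the separated molecules at B3LYP-D3(BJ)/def2-SVP in the gas phase. Beside it we write a 6.2 kcal/mol reaction energy in electronic energy between the separate, relaxed molecules of the two sides at B3LYP-D3(BJ)/def2-SVP in the gas phase.

We take one functional at a time, and one basis set after another. What happens when we keep the functional of those two numbers and change only the basis set? One entry is a barrier of 20.3 kcal/mol in electronic energy above the separated molecules at B3LYP-D3(BJ)/6-31G(d)//B3LYP-D3(BJ)/def2-SVP in the gas phase. Next to that stands a 4.5 kcal/mol reaction energy in electronic energy between the separate, relaxed molecules of the two sides at B3LYP-D3(BJ)/6-31G(d)//B3LYP-D3(BJ)/def2-SVP in the gas phase. The other basis set brings a barrier of 26.1 kcal/mol in electronic energy above the separated molecules at B3LYP-D3(BJ)/def2-TZVP//B3LYP-D3(BJ)/def2-SVP in the gas phase. We note next to it an 11.9 kcal/mol reaction energy in electronic energy between the separate, relaxed molecules of the two sides at B3LYP-D3(BJ)/def2-TZVP//B3LYP-D3(BJ)/def2-SVP in the gas phase. Going from B3LYP-D3(BJ)/def2-SVP to B3LYP-D3(BJ)/def2-TZVP//B3LYP-D3(BJ)/def2-SVP, in electronic energy in the gas phase, raises the barrier, counted from the separated molecules, by 4.8 kcal/mol.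

Now we start a new column for the second functional, on those same structures. What do its two basis sets give? The first entry is a barrier of 17.5 kcal/mol in electronic energy above the separated molecules at PBE0-D3(BJ)/def2-SVP//B3LYP-D3(BJ)/def2-SVP in the gas phase. Beside it we place a -1.2 kcal/mol reaction energy in electronic energy between the separate, relaxed molecules of the two sides at PBE0-D3(BJ)/def2-SVP//B3LYP-D3(BJ)/def2-SVP in the gas phase. Going from B3LYP-D3(BJ)/def2-SVP to PBE0-D3(BJ)/def2-SVP//B3LYP-D3(BJ)/def2-SVP, in electronic energy in the gas phase, lowers the barrier, counted from the separated molecules, by 3.8 kcal/mol. The remaining entry in this column is a barrier of 21.1 kcal/mol in electronic energy above the separated molecules at PBE0-D3(BJ)/def2-TZVP//B3LYP-D3(BJ)/def2-SVP in the gas phase. We close the column with a 2.9 kcal/mol reaction energy in electronic energy between the separate, relaxed molecules of the two sides at PBE0-D3(BJ)/def2-TZVP//B3LYP-D3(BJ)/def2-SVP in the gas phase. Going from B3LYP-D3(BJ)/def2-SVP to PBE0-D3(BJ)/def2-TZVP//B3LYP-D3(BJ)/def2-SVP, in electronic energy in the gas phase, moves the barrier, counted from the separated molecules, by 0.2 kcal/mol: the two values count as about the same.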